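`N#Cc1ccc([C:2]2=[C:3](C#N)[C:4](=[O:7])[C:10](=[O:1])[O:9]2)cc1>>N#Cc1ccc([C:2]([C:3](C#N)=[C:4]=[O:7])=[O:9])cc1.[C-:10]#[O+:1]`

`CCC[C:2]1=[C:3](C#N)[C:4](=[O:7])[C:10](=[O:1])[O:9]1>>CCC[C:2]([C:3](C#N)=[C:4]=[O:7])=[O:9].[C-:10]#[O+:1]`

As drawn, from left to right, either reaction is a loss of carbon monoxide from a furan-2,3-dione to an alpha-oxoketene.

The single change between the two structures is the group on C2: a 4-cyanophenyl ring in the 4-cyanophenyl member, a straight propyl chain in the propyl member. Everything else in the two drawings is identical. Each starting molecule is a five-membered ring of four carbons and one oxygen. Going round it, the atoms run O9, C2, C3, C4, C10 and back to O9, with a double bond between C2 and C3. C3 carries a cyano group, C4 carries O7 as a ketone, and C10 carries O1 as the carbonyl of a ring ester.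

In both members two bonds break, O9-C10 and C10-C4. That cuts C10 out of the ring, and it leaves with O1 as carbon monoxide. The remaining atoms open into a chain. O9-C2 rises to a double bond, giving a ketone at C2. C3-C2 drops to a single bond. C4-C3 rises to a double bond, giving the ketene unit of C3, C4 and O7. C10-O1 rises to a triple bond in the carbon monoxide.

The changed group stands on neither breaking bond. Its carbon anchor, C2, is the neighbour of O9, one end of O9-C10, and it stays on C2 from start to finish. The products of each member are carbon monoxide and the open-chain oxoketene, with the cyano group still on C3.

Both members' barriers are counted from the reactant at its lowest located minimum; each structure is the one optimised at B3LYP-D3(BJ)/def2-SVP, whatever the level of its energy; gaps of 1.0 kcal/mol or less are left uncalled; the kind of energy and the medium stay the same throughout: electronic energy, in the gas phase. At B3LYP-D3(BJ)/def2-SVP the calculation gives 31.5 kcal/mol for the 4-cyanophenyl member and 28.5 kcal/mol for the propyl member, a gap of 3.0 kcal/mol with the propyl member as the lower. At ωB97M-V/def2-TZVP the barrier is 28.0 kcal/mol for the 4-cyanophenyl member and 27.0 kcal/mol for the propyl member; with 1.0 kcal/mol between the two, the barriers are too close to call. The change from B3LYP-D3(BJ)/def2-SVP to ωB97M-V/def2-TZVP moves the 4-cyanophenyl member's barrier by -3.5 kcal/mol and the propyl member's by -1.5 kcal/mol: the gap (the propyl member's barrier less the 4-cyanophenyl member's) goes from -3.0 kcal/mol to -1.0 kcal/mol and so moves by 2.0 kcal/mol. With 365 pairs of 258 reactions of this class counted, the same change of level moves a barrier by 0.7 kcal/mol in the median and a pair's gap by 0.5 kcal/mol, sizes without sign; eight of ten gaps move by 1.8 kcal/mol or less; where the gap is called at B3LYP-D3(BJ)/def2-SVP, in 208 pairs, the order holds at ωB97M-V/def2-TZVP in 181, turns in 2 and is too close to call in 25; the count takes in this pair too. Turning to a further pair of the class, the gap at ωB97M-V/def2-TZVP is usually found within 1.8 kcal/mol of the gap at B3LYP-D3(BJ)/def2-SVP; a single barrier moves further, though by less than twice as much: 0.7 kcal/mol in the median against 0.5 kcal/mol; what is counted is what the change of level does to a pair's gap, not the error of either level. Worked on this pair: a move of 2.0 kcal/mol, beyond the allowance of 1.8 kcal/mol; the pair's order, called at B3LYP-D3(BJ)/def2-SVP, comes too close to call at ωB97M-V/def2-TZVP.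

How often such an estimate holds was counted on some computed cases of the class; for further cases it may hold less often.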